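Start with the groups in `CO[C:8](=[CH2:1])[N-:4][N+:5]#[C:3]C[Si](C)(C)C>>CO[C:8]1=[N:4][N:5]=[C:3](C[Si](C)(C)C)[CH2:1]1`. C1 is a bare methylene end, double-bonded to C8, and C8 also carries a methoxy group. C3, at the other end of the chain, is triple-bonded to N5 and carries a methylene with a trimethylsilyl group on it. Between them lie N4, with the formal minus charge, and N5, with the formal plus.

The step drawn here, read from left to right, is a 1,5-electrocyclisation of an N-vinyl nitrile imine.

The new bond is C3-C1, and it closes a ring of five atoms: C1, C3, N5, N4 and C8. In the product as drawn, N4-C8 rises to a double bond, C8-C1 drops to a single bond, C3-N5 is a double bond, and both formal charges are gone.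

Two things are open for anyone planning to make this ring. How high is the barrier to closing C3-C1? And how far does that number differ from one level of theory to another?

The saddle point and the minima on both sides were optimised at B3LYP-D3(BJ)/def2-SVP, and every other level here is a single point on those geometries. Unless something else is named, an energy here is an electronic energy at B3LYP-D3(BJ)/def2-SVP in the gas phase and a barrier is counted from the reactant at its lowest located minimum.

On that footing the calculation has a 16.6 kcal/mol barrier above the reactant at its lowest located minimum, in electronic energy at B3LYP-D3(BJ)/def2-SVP in the gas phase. The closure as a whole comes with a reaction energy that comes to -39.4 kcal/mol between the reactant and the product, each at its lowest located minimum, in electronic energy at B3LYP-D3(BJ)/def2-SVP in the gas phase.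

Now swap the basis set on the same geometries. That single point gives a 14.5 kcal/mol barrier above the reactant at its lowest located minimum, in electronic energy at B3LYP-D3(BJ)/6-31G(d)//B3LYP-D3(BJ)/def2-SVP in the gas phase. For the whole step it has a reaction energy that comes to -44.1 kcal/mol between the reactant and the product, each at its lowest located minimum, in electronic energy at B3LYP-D3(BJ)/6-31G(d)//B3LYP-D3(BJ)/def2-SVP in the gas phase. Set against B3LYP-D3(BJ)/def2-SVP, B3LYP-D3(BJ)/6-31G(d)//B3LYP-D3(BJ)/def2-SVP lowers the barrier, counted from the reactant at its lowest located minimum, by 2.1 kcal/mol; both barriers are in electronic energy in the gas phase.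

Next in the series stands B3LYP/6-31G(d), with a 14.0 kcal/mol barrier above the reactant at its lowest located minimum, in electronic energy at B3LYP/6-31G(d)//B3LYP-D3(BJ)/def2-SVP in the gas phase. Across the step it gives a reaction energy that comes to -43.8 kcal/mol between the reactant and the product, each at its lowest located minimum, in electronic energy at B3LYP/6-31G(d)//B3LYP-D3(BJ)/def2-SVP in the gas phase. Set against B3LYP-D3(BJ)/def2-SVP, B3LYP/6-31G(d)//B3LYP-D3(BJ)/def2-SVP lowers the barrier, counted from the reactant at its lowest located minimum, by 2.6 kcal/mol; both barriers are in electronic energy in the gas phase.

A different functional on that basis set, M06-2X/6-31G(d), brings a 16.2 kcal/mol barrier above the reactant at its lowest located minimum, in electronic energy at M06-2X/6-31G(d)//B3LYP-D3(BJ)/def2-SVP in the gas phase. Its figure for the step is a reaction energy that comes to -48.7 kcal/mol between the reactant and the product, each at its lowest located minimum, in electronic energy at M06-2X/6-31G(d)//B3LYP-D3(BJ)/def2-SVP in the gas phase. Set against B3LYP-D3(BJ)/def2-SVP, M06-2X/6-31G(d)//B3LYP-D3(BJ)/def2-SVP moves the barrier, counted from the reactant at its lowest located minimum, by 0.4 kcal/mol: the two values count as about the same; both barriers are in electronic energy in the gas phase.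

The last pair shares one functional across two basis sets. With ωB97X-D/def2-SVP, the closure has a 16.6 kcal/mol barrier above the reactant at its lowest located minimum, in electronic energy at ωB97X-D/def2-SVP//B3LYP-D3(BJ)/def2-SVP in the gas phase. The step as a whole comes with a reaction energy that comes to -47.4 kcal/mol between the reactant and the product, each at its lowest located minimum, in electronic energy at ωB97X-D/def2-SVP//B3LYP-D3(BJ)/def2-SVP in the gas phase. Set against B3LYP-D3(BJ)/def2-SVP, ωB97X-D/def2-SVP//B3LYP-D3(BJ)/def2-SVP moves the barrier, counted from the reactant at its lowest located minimum, by 0.0 kcal/mol: the two values count as about the same; both barriers are in electronic energy in the gas phase.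

Finally, ωB97X-D/6-311+G(d,p) brings a 14.6 kcal/mol barrier above the reactant at its lowest located minimum, in electronic energy at ωB97X-D/6-311+G(d,p)//B3LYP-D3(BJ)/def2-SVP in the gas phase. Its figure for the step is a reaction energy that comes to -49.8 kcal/mol between the reactant and the product, each at its lowest located minimum, in electronic energy at ωB97X-D/6-311+G(d,p)//B3LYP-D3(BJ)/def2-SVP in the gas phase. Set against B3LYP-D3(BJ)/def2-SVP, ωB97X-D/6-311+G(d,p)//B3LYP-D3(BJ)/def2-SVP lowers the barrier, counted from the reactant at its lowest located minimum, by 2.0 kcal/mol; both barriers are in electronic energy in the gas phase.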